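`N#Cc1cccc([C:7]#[N+:5][O-:1])c1.C[C:6]#[C:3]C`

Notes on this step, from the drawing outward. C7 carries a benzene ring with a cyano group in the meta position, and C7 is bonded to N5, which is bonded to O1. N5 has a formal plus charge and O1 a formal minus charge. On the other partner, C3 and C6 are joined by a triple bond and each carries one methyl group, so the two ends of the alkyne look alike.

The whole step as drawn: `N#Cc1cccc([C:7]#[N+:5][O-:1])c1.C[C:6]#[C:3]C>>C[c:6]1[c:7](-c2cccc(C#N)c2)[n:5][o:1][c:3]1C`

The step drawn here, read from left to right, is a 1,3-dipolar cycloaddition of a nitrile oxide to an alkyne.

Two bonds form, C7-C6 and O1-C3, and they close a five-membered ring.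

Before any numbers, the structures alone. The forecaster judged that neither the aryl group nor its cyano group would have a large effect. It reasoned that the methyl groups should raise the occupied orbital of the alkyne. It also reasoned that a dialkyl alkyne should be a less reactive partner than a strained or activated one, and it expected a barrier a bit above that of the bare alkyne. For the energy of the whole step, the forecaster reasoned that forming the aromatic ring should release energy, and it thought that aryl conjugation in the dipole and the loss of alkyne linearity would temper that.

Now for what "the barrier" means here. By convention, energies are given in electronic energy at ωB97M-V/def2-TZVP//B3LYP-D3(BJ)/def2-SVP in the gas phase and a barrier is counted from the separated molecules, unless something else is named. In the calculation the saddle point has a barrier of 16.7 kcal/mol above the separated molecules, in electronic energy at ωB97M-V/def2-TZVP//B3LYP-D3(BJ)/def2-SVP in the gas phase. On that climb, the blind forecast of 14.0 kcal/mol for the barrier in electronic energy above the separated molecules at ωB97M-V/def2-TZVP//B3LYP-D3(BJ)/def2-SVP in the gas phase lies 2.7 kcal/mol under the calculated value.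

Next, the kind of energy. Zero-point energy comes in and gives a barrier of 17.5 kcal/mol above the separated molecules, in electronic energy with zero-point energy at ωB97M-V/def2-TZVP//B3LYP-D3(BJ)/def2-SVP in the gas phase. Enthalpy gives a barrier of 17.0 kcal/mol above the separated molecules, in enthalpy at ωB97M-V/def2-TZVP//B3LYP-D3(BJ)/def2-SVP in the gas phase.

The free energy of activation is the difference in free energy between the transition state and the reactants, the quantity a rate constant depends on.

The harmonic treatment gives a barrier of 29.2 kcal/mol above the separated molecules, in free energy (harmonic, 1 atm) at ωB97M-V/def2-TZVP//B3LYP-D3(BJ)/def2-SVP in the gas phase. Treating the low modes separately gives a barrier of 29.6 kcal/mol above the separated molecules, in free energy (low modes after Grimme, 1 atm) at ωB97M-V/def2-TZVP//B3LYP-D3(BJ)/def2-SVP in the gas phase. The standard state is the remaining switch. With it the harmonic treatment has a barrier of 27.3 kcal/mol above the separated molecules, in free energy (harmonic, 1 M) at ωB97M-V/def2-TZVP//B3LYP-D3(BJ)/def2-SVP in the gas phase. The Grimme treatment has a barrier of 27.7 kcal/mol above the separated molecules, in free energy (low modes after Grimme, 1 M) at ωB97M-V/def2-TZVP//B3LYP-D3(BJ)/def2-SVP in the gas phase.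

Next question: where does the count begin? The calculation also has a barrier of 22.3 kcal/mol above the complex of the two partners, in electronic energy at ωB97M-V/def2-TZVP//B3LYP-D3(BJ)/def2-SVP in the gas phase. The same start with the Grimme treatment has a barrier of 23.4 kcal/mol above the complex of the two partners, in free energy (low modes after Grimme, 1 M) at ωB97M-V/def2-TZVP//B3LYP-D3(BJ)/def2-SVP in the gas phase.

Where does the step lead? The path has a reaction energy of -78.7 kcal/mol between the minima at the two ends of the path, in electronic energy at ωB97M-V/def2-TZVP//B3LYP-D3(BJ)/def2-SVP in the gas phase. The geometry method has a reaction energy of -72.5 kcal/mol between the minima at the two ends of the path, in electronic energy at B3LYP-D3(BJ)/def2-SVP in the gas phase. The two sides have a reaction energy of -84.4 kcal/mol between the separate, relaxed molecules of the two sides, in electronic energy at ωB97M-V/def2-TZVP//B3LYP-D3(BJ)/def2-SVP in the gas phase. The blind forecast of -62.0 kcal/mol for the reaction energy in electronic energy between the separate, relaxed molecules of the two sides at ωB97M-V/def2-TZVP//B3LYP-D3(BJ)/def2-SVP in the gas phase lies 22.4 kcal/mol over the calculated value.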